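Bonds to make and break in `C/[C:9](=[CH:4]/[C:6](c1ccccc1Cl)=[O:7])[O:2][CH:8]=O>>C[C:9](/[CH:4]=[C:6](/c1ccccc1Cl)[O:7][CH:8]=O)=[O:2]`: O7-C8 forms and O2-C8 breaks, which carries the formyl carbon C8 from O2 across to O7. The reactant is an enol formate. C9 carries a methyl group and O2, and a double bond joins it to C4, which bears one hydrogen. As drawn, O2 and C6 stand cis across that double bond. O2 links C9 to C8, and C8 bears a hydrogen and a carbonyl oxygen of its own. C6 is a ketone carbon, attached to C4 by a single bond. Its carbonyl oxygen is O7, which has no other partner in the reactant. C6 also carries a phenyl ring with a chlorine on the ring carbon next to the point of attachment. Along the chain between the two oxygens the drawing changes at every link: C9-O2 rises to a double bond, C4-C9 drops to a single bond, C6-C4 rises to a double bond, and O7-C6 drops to a single bond. The product is a new enol formate: O7 now bears the formyl group, with O7 and C9 cis across the new double bond, and O2 is now the carbonyl oxygen of a methyl ketone at C9.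

As drawn, this reaction is a 1,5-shift of an acyl group between the two oxygens of an enol ester of a 1,3-dicarbonyl compound; a card (the numbers of one class's reactions, counted together) of that class is counted over 35 such reactions that we have computed ourselves; these reactions all start from an enol formate, acetate or other ester formed at the acetyl group of a 1,3-diketone, or an enol acetate formed at the formyl group of a 3-oxoaldehyde; they have 14 to 23 non-hydrogen atoms in all. Electronic energies throughout, at ωB97M-V/def2-TZVP//B3LYP-D3(BJ)/def2-SVP in the gas phase; barriers are measured from the minimum at the reactant end of the path. With 14.5 kcal/mol as their median, eight of ten of the card's barriers fall between 12.4 kcal/mol and 16.6 kcal/mol. With each member left out in turn, the median of the others misses its barrier by 1.1 kcal/mol on the mean and comes within two kcal/mol for 77% of them. Without this reaction in the count the card's median, its estimate, is 14.5 kcal/mol. The barrier that the calculation finds for this reaction is 12.1 kcal/mol. Among the card's barriers this one lies under the lower end of the span that holds eight of ten. By 2.4 kcal/mol the estimate is too high: a miss larger than the card's mean error, 1.1 kcal/mol. At the saddle point, in eight of ten of the card's reactions O7-C8 measures between 1.67 Å and 1.78 Å; the card's estimate is 1.75 Å, the calculated length 1.67 Å; in eight of ten of the card's reactions O2-C8 measures between 1.68 Å and 1.80 Å; the card's estimate is 1.76 Å, the calculated length 1.67 Å.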